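Question: Which bonds have to be made and broken in `COCc1ccccc1-[c:9]1[n:8][n:4][n:1](C)[n:5]1>>COCc1ccccc1[C:9]#[N+:5][N-:1]C.[N:8]#[N:4]`, and what barrier does the calculation give for this step?

The step drawn here, read from left to right, is a loss of dinitrogen from a 2,5-disubstituted tetrazole to a nitrile imine.

C9-N8 and N1-N4 are the two bonds that break, and both belong to the ring. No bond forms between atoms that are apart in the reactant: C9-N5 and N4-N8 join neighbours in the ring, and each is drawn as a triple bond in the products.

The reactant holds a five-membered ring of one carbon and four nitrogens, running C9, N8, N4, N1, N5 and closing back on C9. C9 bears an aryl group outside the ring and is bonded to N8 and N5 inside it. N1 bears a methyl group and is bonded to N4 and N5. N4, N5 and N8 carry no substituent, and no atom of the reactant has a formal charge. The aryl group is a benzene ring whose carbon next to the point of attachment bears a methoxymethyl group; the atoms of that group hold no labels, and none of its bonds change.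

The two breaks cut the ring into two pieces. N8 and N4 leave as dinitrogen, and C9, N5 and N1 remain as an open chain. In that chain C9 keeps the aryl group, N5 bears a positive formal charge, and N1 bears a negative formal charge and keeps the methyl group.

The geometries come from B3LYP-D3(BJ)/def2-SVP; the barriers, electronic energies in the gas phase, count from the reactant at its lowest located minimum. At B3LYP-D3(BJ)/def2-SVP this step's barrier is 43.8 kcal/mol, at ωB97M-V/def2-TZVP 51.0 kcal/mol: a move by +7.2 kcal/mol. Over 171 steps of the class, computed alike, that change has a median of +7.9 kcal/mol; its middle eight tenths run from +7.0 kcal/mol to +9.0 kcal/mol: this step lies inside that span. A next step of this class computed alike: its barrier at B3LYP-D3(BJ)/def2-SVP plus the class's median, give or take 1.1 kcal/mol, is what to expect at ωB97M-V/def2-TZVP: it held in eight of ten or more of these steps. For this step the sum is 51.7 kcal/mol and the barrier at ωB97M-V/def2-TZVP 51.0 kcal/mol: 0.7 kcal/mol apart, within the allowance; taken as it is, the barrier at B3LYP-D3(BJ)/def2-SVP misses that at ωB97M-V/def2-TZVP by 7.2 kcal/mol; this step is itself among the 171 steps counted.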